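The bonds to be made and broken are read off the drawing: `C/[N+:8]([CH2-:5])=[CH:3]/C#N.C1CC1[C:9]#[CH:7]>>C[N:8]1[CH2:5][C:9](C2CC2)=[CH:7][C@@H:3]1C#N`.

As drawn, from left to right, this step is a 1,3-dipolar cycloaddition of an azomethine ylide to an alkyne.

What stands on the left? The ylide `[CH2-:5]/[N+:8](C)=[CH:3]\C#N` has a methyl group, a formal positive charge and a double bond to C3 at N8. C5 is a methylene end with the formal negative charge, and C3 carries one hydrogen and the cyano group. The alkyne `[CH:7]#[C:9]C1CC1` has a hydrogen on its end carbon, C7, and the cyclopropyl group on C9.

Which bonds are new? Two bonds form. C3-C7 joins the carbon with the cyano group to the alkyne carbon with the hydrogen, and C5-C9 joins the methylene end to the alkyne carbon with the cyclopropyl group.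

Which bonds are gone? No link between two atoms is lost outright. C7-C9 is a triple bond in the alkyne and a double bond on the product side. The double bond at N8 in the ylide is a single bond in the product.

What stands on the right? The product `C[N:8]1[CH2:5][C:9](C2CC2)=[CH:7][C@@H:3]1C#N` is one molecule with a five-membered ring of one nitrogen and four carbons. In it, N8 has no formal charge, and C3 is a stereocentre, drawn with one configuration.

The two levels differ in how the energy is computed, not in the structures: the geometries are those of B3LYP-D3(BJ)/def2-SVP; electronic energies in the gas phase are used throughout; reaction energies are differences between the separate, relaxed molecules of the two sides. For this step the calculation gives a reaction energy of -71.1 kcal/mol at M06-2X/def2-TZVP and of -76.5 kcal/mol at ωB97M-V/def2-TZVP: the reaction energy shifts by -5.4 kcal/mol. Within the class, over 482 counted steps, the shift has a median of -5.5 kcal/mol, eight of ten from -6.7 kcal/mol to -4.3 kcal/mol; among those counted, this step lies inside that span. With a further step of this class in hand, the reaction energy at ωB97M-V/def2-TZVP is estimated as the one at M06-2X/def2-TZVP less 5.5 kcal/mol, usually to within 1.2 kcal/mol, as far as that span reaches from the median; that margin is on the change of level alone. Applied to this step, the rule turns -71.1 kcal/mol into -76.6 kcal/mol (less 5.5 kcal/mol), against -76.5 kcal/mol at ωB97M-V/def2-TZVP; the two values lie 0.1 kcal/mol apart, inside the margin.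

How often such an estimate holds was counted on some computed cases of the class; for further cases it may hold less often.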